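`c1c2c(on[c:6]2[O-:8])ccc1Nc1cc(ccc1)C(F)(F)F.c1cc([CH2:5][Br:9])ccc1F`

The forecaster thought at once of the anion on O8 in this reaction: `c1c2c(on[c:6]2[O-:8])ccc1Nc1cc(ccc1)C(F)(F)F.c1cc([CH2:5][Br:9])ccc1F>>FC(c1cc(Nc2ccc3on[c:6]([O:8][CH2:5]c4ccc(F)cc4)c3c2)ccc1)(F)F.[Br-:9]`. In kind, the step is a substitution of halide by an aryloxide. In the drawing, the substrate carries its formal negative charge on O8, which is bonded to the ring carbon C6. The fluorobenzyl bromide has Br9 on the methylene carbon C5.

The forecaster pictured O8 attacking C5 while bromide left from the opposite side. It judged the anion to be weak, with the charge spread over O8, the ring nitrogen and the fused ring system, though that last part is mistaken, as resonance shares the charge only between O8 and that nitrogen. The forecaster thought the ring oxygen and the remote trifluoromethyl-bearing aryl amine helped to stabilize that charge. Such an anion should react less readily than an alkoxide, and much like a fairly stabilized phenoxide. The benzylic position should help, and bromide should be a good leaving group. The para fluorine should have little net effect. Forming the carbon-oxygen bond should release energy, though only moderately. The forecaster argued that the barrier would include the loss of some binding between the partners. It concluded with one figure for that barrier.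

For the geometry, the forecaster reasoned that a weak nucleophile would need the leaving group substantially loosened. It also argued that the release of energy would rule out a very late transition state. C5-Br9 should show a clear but incomplete stretch, and O8-C5 should stay long beside its length in the product.

Both energies and geometries were computed with OrbMol v2 (a neural network potential). Energies are gas-phase electronic energy, measured from the two partners' complex, except where stated. In the calculation this step has a 14.7 kcal/mol barrier, and the blind forecast of 11.0 kcal/mol for the barrier was 3.7 kcal/mol too low. The path began from a single starting conformer.

Now the atoms at the reacting centre. The optimised structure shows O8-C5-Br9 at 167° at the transition state. GFN2-xTB gave the Wiberg bond orders and the charges. The bonds around the reacting atoms show a bond order of 0.30 for O8-C5 in the transition structure, a bond order of 0.47 for C5-Br9 and a bond order of 1.32 for O8-C6. As for the two partners, the substrate has given up charge at the saddle point, and the fluorobenzyl bromide has taken up charge at the saddle point.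

That leaves the distances. For the bond that forms, the calculation gives O8-C5 at 1.44 Å at the path's product end. Against that stands an O8-C5 distance of 2.03 Å at the transition state, and the forecast of 2.03 Å for O8-C5 turned out right to the printed digit. For the bond that breaks, the computed value is a C5-Br9 distance of 1.98 Å at the path's start. Beside it stands a C5-Br9 distance of 2.49 Å at the transition state, and the guess of 2.36 Å for C5-Br9 lay 0.13 Å too short. The potential was trained to match ωB97M-V in def2-TZVPD.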